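How high is the barrier of the step `COC(=O)O[C:8]1=[CH:10][CH:13]=[C:12](C)[CH2:6][CH2:5]1.[CH2:2]=[CH2:7]>>COC(=O)O[c:8]1[cH:10][cH:13][c:12](C)[cH:6][cH:5]1.[CH3:2][CH3:7]`, and how far does that number differ from one level of theory to another?

Two bonds have to form, H6-C2 and H5-C7, and two have to break, H6-C6 and C5-H5. The six-membered ring of C8, C10, C13, C12, C6 and C5 carries the carbonate oxygen on C8 and the methyl group on C12, and it is drawn with double bonds between C8 and C10 and between C13 and C12. C6 and C5 are neighbouring ring carbons, and each gives up one hydrogen. The two hydrogens end on the two carbons of ethene, so C2-C7 drops to a single bond and ethane leaves. The ring left behind is a benzene ring, with the carbonate group and the methyl group opposite each other. As drawn, from left to right, this step is a transfer of two hydrogens from a dihydroarene to an alkene, drawn as one step.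

The saddle point of this step and the minima on both sides were optimised at B3LYP-D3(BJ)/def2-SVP, and every other level below is a single point on those structures. What stays open can be put as questions. How high does the saddle point lie above the two reactants? What energy does the whole step carry? And what do both numbers come to when the level changes and the structures stay as they are?

Unless something else is named, barriers are counted from the separated molecules and given in electronic energy, in the gas phase, at B3LYP-D3(BJ)/def2-SVP. The level of the optimisation comes to a 22.3 kcal/mol barrier above the separated molecules, in electronic energy at B3LYP-D3(BJ)/def2-SVP in the gas phase. For the whole step, the calculation arrives at a reaction energy that comes to -39.9 kcal/mol between the separate, relaxed molecules of the two sides, in electronic energy at B3LYP-D3(BJ)/def2-SVP in the gas phase.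

The next level, as a single point, is B3LYP/6-31G(d). The saddle point here carries a 30.2 kcal/mol barrier above the separated molecules, in electronic energy at B3LYP/6-31G(d)//B3LYP-D3(BJ)/def2-SVP in the gas phase. The whole step comes out with a reaction energy that comes to -41.7 kcal/mol between the separate, relaxed molecules of the two sides, in electronic energy at B3LYP/6-31G(d)//B3LYP-D3(BJ)/def2-SVP in the gas phase. In electronic energy in the gas phase, the change from B3LYP-D3(BJ)/def2-SVP to B3LYP/6-31G(d)//B3LYP-D3(BJ)/def2-SVP raises the barrier, counted from the separated molecules, by 7.9 kcal/mol.

Next is ωB97X-D/def2-SVP, a level with the same basis set as the optimisation. This single point yields a 26.8 kcal/mol barrier above the separated molecules, in electronic energy at ωB97X-D/def2-SVP//B3LYP-D3(BJ)/def2-SVP in the gas phase. For the whole step it yields a reaction energy that comes to -39.0 kcal/mol between the separate, relaxed molecules of the two sides, in electronic energy at ωB97X-D/def2-SVP//B3LYP-D3(BJ)/def2-SVP in the gas phase. In electronic energy in the gas phase, the change from B3LYP-D3(BJ)/def2-SVP to ωB97X-D/def2-SVP//B3LYP-D3(BJ)/def2-SVP raises the barrier, counted from the separated molecules, by 4.5 kcal/mol.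

The remaining level is PBE0-D3(BJ)/def2-TZVP, with another functional and another basis set. Its single point on the saddle point comes to a 22.4 kcal/mol barrier above the separated molecules, in electronic energy at PBE0-D3(BJ)/def2-TZVP//B3LYP-D3(BJ)/def2-SVP in the gas phase. The whole step stands at a reaction energy that comes to -39.5 kcal/mol between the separate, relaxed molecules of the two sides, in electronic energy at PBE0-D3(BJ)/def2-TZVP//B3LYP-D3(BJ)/def2-SVP in the gas phase. In electronic energy in the gas phase, the change from B3LYP-D3(BJ)/def2-SVP to PBE0-D3(BJ)/def2-TZVP//B3LYP-D3(BJ)/def2-SVP moves the barrier, counted from the separated molecules, by 0.1 kcal/mol: the two values count as about the same. Outside that comparison, ωB97M-V/def2-TZVP, which benchmarks usually find more accurate, gives this step a barrier of 33.5 kcal/mol on the same geometries.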